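Groups at the reacting atoms, read off the drawing `C[C:4]([CH:3]=[CH2:6])=[CH2:5].C[CH:2]=[S:7]>>C[C:4]1=[CH:3][CH2:6][S:7][C@H:2](C)[CH2:5]1`: a methyl group on C4, right next to the methylene end C5, and a methyl group on C2, the thiocarbonyl carbon; C6 is the other methylene end, beside C3, which carries one hydrogen.

The step drawn here, read from left to right, is a hetero-Diels-Alder reaction of a diene with a thiocarbonyl compound.

The diene `[CH2:6]=[CH:3][C:4](=[CH2:5])C` has its two double bonds at C5-C4 and C3-C6, joined through C4-C3. In the partner `C[CH:2]=[S:7]`, C2 carries one hydrogen and is double-bonded to S7. Two bonds form: C5-C2 joins one methylene end to the thiocarbonyl carbon, and C6-S7 joins the other to sulfur. C5-C4, C3-C6 and C2-S7 each drop to a single bond, and C4-C3 rises to a double bond. New in `C[C:4]1=[CH:3][CH2:6][S:7][C@H:2](C)[CH2:5]1` is a six-membered ring with sulfur in it: C2 is now a stereocentre bearing methyl, hydrogen, S7 and C5.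

Gas phase, electronic energies, barriers from the separated molecules; the geometries come from B3LYP-D3(BJ)/def2-SVP. +2.6 kcal/mol: by so much this step's barrier moves from B3LYP-D3(BJ)/def2-SVP, 4.6 kcal/mol, to B3LYP-D3(BJ)/def2-TZVP, 7.2 kcal/mol. Computed alike, 148 steps of its class show a median move of +3.6 kcal/mol; between +2.6 kcal/mol and +4.5 kcal/mol fall eight of ten moves: this step lies at the lower edge of that span. The barrier at B3LYP-D3(BJ)/def2-TZVP of a next step computed alike is estimated by its barrier at B3LYP-D3(BJ)/def2-SVP with the class's median added, give or take 1.0 kcal/mol: for eight of ten or more of the counted steps the allowance was enough. Left as they are, this step's two barriers are 2.6 kcal/mol apart; adding the median gives 8.2 kcal/mol and leaves 1.0 kcal/mol: within the allowance. This step is itself among the 148 steps counted.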